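Next to the metal sit phosphorus atoms, an oxygen, hydrides and an alkene, and the step lays them out: `[RhH2+:8]<-1<-2(<-[CH:4](=[CH2:3]2)C[C@@H]2[C@H]3[C@H](CCN3C(=O)OCC)OC2=[O:5])(<-[OH:6]C)<-[P:1](C(C)C)(C(C)C)CC[P:7]1(C(C)C)C(C)C>>[RhH+:8]<-1([C@@H:4]([CH3:3])C[C@H]2C(=[O:5])O[C@@H]3[C@H]2N(CC3)C(OCC)=O)(<-[P:1](C(C)C)(CC[P:7]1(C(C)C)C(C)C)C(C)C)<-[OH:6]C`

In the starting complex Rh8 bears bis(diisopropylphosphino)ethane and methanol. P1 and P7 close a chelate ring on Rh8, and the oxygen of the methanol carries H6. An arrow marks a ligand atom that lends electrons to the metal, and neighbouring carbons with arrows are held side-on as one unit. Here C4 and C3 make that hold, at the end of an allyl arm. The arm sits on the lactone ring, which is fused to a nitrogen ring carrying an ethyl carbamate.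

The step is a hydride shift from a cationic rhodium dihydride to the end carbon of a bound alkene. H8 is the atom that travels, and the other hydride stays on Rh8. In the end form C4 is bonded to Rh8 as an alkyl carbon, and C3 is a methyl end carrying the former H8. The system bears a single positive charge, with no counterion. The lactone carbonyl oxygen O5 faces H6 of the methanol. Both geometries and energies stem from a neural network potential, OrbMol v2.

The drawing leaves several questions open. Must the alkene turn before H8 can travel? At the start the alkene is already lined up with the bond from Rh8 to H8. Which bonds are at stake? C3-H8 forms, and Rh8-H8 and Rh8-C3 pass into an agostic contact. Does the metal lose all contact with the new methyl end? At the end H8 and C3 are held by Rh8 in an agostic contact, which the drawing does not show. Does the contact between the methanol and the lactone survive? The distance H6···O5 stays at 1.8 Å throughout.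

How far does H8 travel from the metal, and does Rh8 let go of C3 on the way? Rh8-H8 passes from 1.57 Å through 1.62 Å at the top of the barrier to 1.83 Å, while Rh8-C3 passes from 2.28 Å in the starting form to 2.24 Å at the top of the barrier and to 2.31 Å in the final form. How far along is the new bond? C3-H8 is 1.20 Å in the final form. No length is given for C3-H8 at the transition state, where the method is less sure. How does the hydrogen swing between its partners? The angle Rh8-H8-C3 runs from 71° through about 90° at the top of the barrier to 97°. What becomes of the alkene? C4-C3 comes to 1.42 Å at the top of the barrier, against 1.37 Å in the starting form and 1.49 Å in the final form, and at the top of the barrier Rh8-C4 is 2.16 Å, in the final form 2.08 Å. Do the phosphorus atoms respond? Rh8-P7 passes from 2.40 Å in the starting form to 2.34 Å at the top of the barrier and to 2.25 Å in the final form, and Rh8-P1 comes to 2.31 Å at the top of the barrier, against 2.26 Å in the starting form and 2.36 Å in the final form. Forms with the ligands rearranged were not computed.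

How tall is the barrier, and where does the step end? OrbMol v2 approximates ωB97M-V/def2-TZVPD; a small network taught at that level on similar steps corrected its electronic energies. Electronic energies contain no zero-point energy, and a hydrogen moves in this step. The zero is the starting form, with gas-phase electronic energy. The path passes through a saddle point 4.9 kcal/mol above the start. The path started from one starting conformer. The end minus the start comes to 0.6 kcal/mol, and the two count as level. The earlier and later steps of the cycle were not calculated.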